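In `CC(=O)[N-:2]/[N+:8](C)=[N:3]/C.CC(=O)O[CH:1]=[CH2:4]>>CC(=O)O[C@H:1]1[N:2](C(C)=O)[N:8](C)[N:3](C)[CH2:4]1`, an acetyl group sits on N2, which carries the formal negative charge, and a methyl group sits on each of N8 and N3. N8, the middle nitrogen of the chain, carries the formal positive charge and is joined to N3 by a double bond. In the other reactant, C1 bears the acetoxy group and one hydrogen, C4 is a bare methylene end, and a double bond joins the two carbons. In the product, N2 is bonded to C1 and N3 to C4, so three nitrogens and two carbons make up a ring of five atoms. Two bonds form, N3-C4 and N2-C1; in the same step, N3-N8 drops to a single bond and C4-C1 drops to a single bond. The step drawn here, read from left to right, is a 1,3-dipolar cycloaddition of an azimine to an alkene. The saddle point of this step has the endo shape; it and the minima on both sides were optimised at B3LYP-D3(BJ)/def2-SVP. Every other level named here is a single-point energy on those same geometries. How high is the barrier at the geometry's own level, what energy separates the two sides, and how far do these numbers differ from level to level? Throughout, barriers are counted from the separated molecules; unless something else is named they are given in electronic energy, in the gas phase, at B3LYP-D3(BJ)/def2-SVP. On the optimised geometries, the calculation arrives at a barrier of 6.1 kcal/mol in electronic energy above the separated molecules at B3LYP-D3(BJ)/def2-SVP in the gas phase. The two sides of the step are separated by a -51.5 kcal/mol reaction energy in electronic energy between the separate, relaxed molecules of the two sides at B3LYP-D3(BJ)/def2-SVP in the gas phase. The basis set is the next thing to change. The same geometries now carry a barrier of 14.0 kcal/mol in electronic energy above the separated molecules at B3LYP-D3(BJ)/def2-TZVP//B3LYP-D3(BJ)/def2-SVP in the gas phase. For the whole step, this level yields a -42.1 kcal/mol reaction energy in electronic energy between the separate, relaxed molecules of the two sides at B3LYP-D3(BJ)/def2-TZVP//B3LYP-D3(BJ)/def2-SVP in the gas phase. Going from B3LYP-D3(BJ)/def2-SVP to B3LYP-D3(BJ)/def2-TZVP//B3LYP-D3(BJ)/def2-SVP, in electronic energy in the gas phase, raises the barrier, counted from the separated molecules, by 7.9 kcal/mol. The original basis set returns with a different functional, and the saddle point now stands at a barrier of 5.1 kcal/mol in electronic energy above the separated molecules at PBE0-D3(BJ)/def2-SVP//B3LYP-D3(BJ)/def2-SVP in the gas phase. The whole step comes to a -59.8 kcal/mol reaction energy in electronic energy between the separate, relaxed molecules of the two sides at PBE0-D3(BJ)/def2-SVP//B3LYP-D3(BJ)/def2-SVP in the gas phase. The final level changes both functional and basis set. Its single points assign the step a barrier of 15.8 kcal/mol in electronic energy above the separated molecules at ωB97M-V/def2-TZVP//B3LYP-D3(BJ)/def2-SVP in the gas phase. Between the two sides, it places a -54.3 kcal/mol reaction energy in electronic energy between the separate, relaxed molecules of the two sides at ωB97M-V/def2-TZVP//B3LYP-D3(BJ)/def2-SVP in the gas phase. Going from B3LYP-D3(BJ)/def2-SVP to ωB97M-V/def2-TZVP//B3LYP-D3(BJ)/def2-SVP, in electronic energy in the gas phase, raises the barrier, counted from the separated molecules, by 9.6 kcal/mol.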